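The question: what barrier does the step `C[C:3]([CH3:6])=[C:5](C)[N-:7][N+:2]#[C:8]c1ccccc1>>C[C:3](=[CH2:6])/[C:5](C)=[N:7]\[N:2]=[CH:8]\c1ccccc1` have at each level of theory, when every level works on one set of geometries?

The bond H6-C8 has to form and the bond H6-C6 has to break. H6 stands on C6, a methyl carbon attached to C3, and C8 is the carbon that carries the phenyl ring at the far end of the chain C6, C3, C5, N7, N2, C8. In the same step, C6-C3 rises to a double bond, C5-N7 rises to a double bond and C3-C5 drops to a single bond. The bond N2-C8, drawn triple in the reactant, is drawn double in the product. The formal charges on N7 and N2 are gone from the product as drawn. As drawn, from left to right, this step is a [1,6] shift of hydrogen from a methyl group, cis to the dipole on the far carbon of the vinyl group, to the nitrile carbon of an N-vinyl nitrile imine, giving an azine. This shift is one of two rival steps of this nitrile imine, and this calculation does not show it to beat the other, ring closure to a 4H-pyrazole.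

The saddle point and the minima on both sides were optimised at B3LYP-D3(BJ)/def2-SVP in the gas phase, and every other level in this answer is a single point on those geometries. Three things are open. How high is the barrier at each level? What reaction energy does each level assign to the step? How far does each single point stand from the value of the optimisation level?

Energies come next. The setting, unless another is named: electronic energy, B3LYP-D3(BJ)/def2-SVP, the gas phase, with a barrier measured from the reactant at its lowest located minimum. The starting value is a barrier of 22.9 kcal/mol in electronic energy above the reactant at its lowest located minimum at B3LYP-D3(BJ)/def2-SVP in the gas phase. The four single points then give their own answers. The calculation arrives at a barrier of 24.8 kcal/mol in electronic energy above the reactant at its lowest located minimum at M06-2X/6-31G(d)//B3LYP-D3(BJ)/def2-SVP in the gas phase. With the next basis set, the result is a barrier of 24.8 kcal/mol in electronic energy above the reactant at its lowest located minimum at M06-2X/6-311+G(d,p)//B3LYP-D3(BJ)/def2-SVP in the gas phase. The third single point comes to a barrier of 22.8 kcal/mol in electronic energy above the reactant at its lowest located minimum at ωB97X-D/def2-SVP//B3LYP-D3(BJ)/def2-SVP in the gas phase. The fourth yields a barrier of 22.0 kcal/mol in electronic energy above the reactant at its lowest located minimum at ωB97X-D/6-311+G(d,p)//B3LYP-D3(BJ)/def2-SVP in the gas phase.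

Now the step from end to end, taken in the same sequence. Its starting value is a reaction energy of -21.2 kcal/mol in electronic energy between the reactant and the product, each at its lowest located minimum at B3LYP-D3(BJ)/def2-SVP in the gas phase. The first single point returns a reaction energy of -25.2 kcal/mol in electronic energy between the reactant and the product, each at its lowest located minimum at M06-2X/6-31G(d)//B3LYP-D3(BJ)/def2-SVP in the gas phase. The second returns a reaction energy of -26.7 kcal/mol in electronic energy between the reactant and the product, each at its lowest located minimum at M06-2X/6-311+G(d,p)//B3LYP-D3(BJ)/def2-SVP in the gas phase. The third returns a reaction energy of -24.6 kcal/mol in electronic energy between the reactant and the product, each at its lowest located minimum at ωB97X-D/def2-SVP//B3LYP-D3(BJ)/def2-SVP in the gas phase. The fourth returns a reaction energy of -27.9 kcal/mol in electronic energy between the reactant and the product, each at its lowest located minimum at ωB97X-D/6-311+G(d,p)//B3LYP-D3(BJ)/def2-SVP in the gas phase.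

That leaves the barriers set against the optimisation level, one single point at a time. From B3LYP-D3(BJ)/def2-SVP to M06-2X/6-31G(d)//B3LYP-D3(BJ)/def2-SVP the barrier, counted from the reactant at its lowest located minimum, rises by 1.9 kcal/mol; both barriers are in electronic energy in the gas phase. Next in line, from B3LYP-D3(BJ)/def2-SVP to M06-2X/6-311+G(d,p)//B3LYP-D3(BJ)/def2-SVP the barrier, counted from the reactant at its lowest located minimum, rises by 1.9 kcal/mol; both barriers are in electronic energy in the gas phase. Third, from B3LYP-D3(BJ)/def2-SVP to ωB97X-D/def2-SVP//B3LYP-D3(BJ)/def2-SVP the barrier, counted from the reactant at its lowest located minimum, moves by 0.1 kcal/mol: the two values count as about the same; both barriers are in electronic energy in the gas phase. Fourth, from B3LYP-D3(BJ)/def2-SVP to ωB97X-D/6-311+G(d,p)//B3LYP-D3(BJ)/def2-SVP the barrier, counted from the reactant at its lowest located minimum, moves by 0.9 kcal/mol: the two values count as about the same; both barriers are in electronic energy in the gas phase.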